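`COB(OC)[C@@H:4]1[O:2][O:5][O:9][C@H:8]1C`

A dimethoxyboryl group sits on C4 and a methyl group on C8 in the reaction as drawn, `COB(OC)[C@@H:4]1[O:2][O:5][O:9][C@H:8]1C>>C[CH:8]=[O:9].COB(OC)/[CH:4]=[O+:2]\[O-:5]`. As drawn, from left to right, this step is a cycloreversion of a primary ozonide to a carbonyl oxide and a carbonyl compound. The reactant `COB(OC)[C@@H:4]1[O:2][O:5][O:9][C@H:8]1C` is a five-membered ring that runs from C4 through O2, O5 and O9 to C8, with C4-C8 closing it. Each ring carbon bears one hydrogen, and both carbons are drawn with a defined configuration. Boron stands outside the ring and carries two methoxy groups. C4-C8 breaks and O5-O9 breaks, and the ring comes apart into two molecules. One of them is acetaldehyde, `C[CH:8]=[O:9]`, made up of C8, its methyl group and O9. In this molecule O9-C8 rises to a double bond. The other is the carbonyl oxide `COB(/[CH:4]=[O+:2]\[O-:5])OC`, in which the chain C4, O2, O5 remains attached to boron at C4. Here C4-O2 rises to a double bond, O2 bears a formal positive charge, and O5 bears a formal negative charge. The level is B3LYP-D3(BJ)/def2-SVP throughout, and the kind of energy is electronic; a barrier is counted from the reactant at its lowest located minimum; every structure stays as optimised in the gas phase; a solvent model changes the energy alone. This step has a barrier of 15.2 kcal/mol in the gas phase and one of 13.9 kcal/mol in a conductor-like polarizable continuum model of toluene: a change of -1.3 kcal/mol. Across the 32 steps counted in this class, the shifts centre on a median of -1.6 kcal/mol, with eight of ten inside -1.8 kcal/mol to -1.2 kcal/mol; this step belongs to those counted and lies within that span. For a further step that belongs to this class, its barrier in the gas phase less 1.6 kcal/mol stands for the one in the conductor-like model of toluene, in most cases within 0.4 kcal/mol, the farthest that the span runs from its median; such a margin leaves the continuum model's own error aside. Worked through for this step, 15.2 kcal/mol less 1.6 kcal/mol equals 13.6 kcal/mol, and the calculation in the conductor-like model of toluene has 13.9 kcal/mol; the gap, 0.3 kcal/mol, lies inside the margin; the barrier in the gas phase, left as it is, lies 1.3 kcal/mol from the value computed in the conductor-like model of toluene.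

How often such an estimate holds was counted on some computed cases of the class; for further cases it may hold less often.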